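Look at the two molecules on the board. In `Clc1cccc([C:4]#[N+:1][O-:2])c1` the reacting chain runs C4, N1, O2. C4 carries the aryl ring, with its chlorine meta to the point of attachment; N1 carries the formal positive charge and O2 the formal negative charge. In `C[C:3]1=[CH:6]C1` the reacting bond is the double bond C3-C6, and it sits inside a three-membered ring. What stands on its two ends? C3 bears the methyl group, C6 bears one hydrogen, and a methylene carbon closes the ring between them.

You can see at once that the two ends of the chain differ, and that the two ends of the double bond differ as well. So the molecules can meet in two ways. What does each way make? In the first, C4 bonds to C6 and O2 bonds to C3, which puts the methyl-bearing carbon at oxygen: `Clc1cccc([C:4]#[N+:1][O-:2])c1.C[C:3]1=[CH:6]C1>>C[C@@:3]12C[C@@H:6]1[C:4](c1cccc(Cl)c1)=[N:1][O:2]2`. In the second, C4 bonds to C3 and O2 bonds to C6, which puts the methyl-bearing carbon at carbon: `Clc1cccc([C:4]#[N+:1][O-:2])c1.C[C:3]1=[CH:6]C1>>C[C@@:3]12C[C@@H:6]1[O:2][N:1]=[C:4]2c1cccc(Cl)c1`.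

What do the two ways share? Two bonds form in each. C3-C6 drops to a single bond, and C4-N1 drops to a double bond. Each product holds a new five-membered ring fused to the three-membered ring. What differs is the neighbourhood. In the first product the methyl group stands on the ring carbon attached to oxygen, and the aryl-bearing C4 has C6 and its hydrogen as neighbour. In the second product the aryl-bearing C4 and the methyl-bearing C3 are neighbours, and O2 sits on C6.

Two things are open. What do the two transition states look like? And how high is the barrier on each path? One convention comes before the bonds: by bond order is meant the Wiberg bond order in the IAO basis, at B3LYP-D3(BJ)/def2-SVP.

Start with the pairing of C4 with C6 and O2 with C3. At the saddle point the reacting atoms form a ring of five atoms. The optimised structure has 2.28 Å for C4-C6 and 2.47 Å for O2-C3 at the transition state of the methyl-bearing carbon at oxygen path. How far have those bonds come? The two forming bonds have made 19% of their change in bond order on average.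

Now turn to the other pairing, C4 with C3 and O2 with C6. Here too the reacting atoms form a ring of five atoms. This saddle point has 2.30 Å for C4-C3 and 2.37 Å for O2-C6 at the transition state of the methyl-bearing carbon at carbon path. And how far along are these two? The two forming bonds have made 21% of their change in bond order on average.

Now for the heights. Unless something else is named, an energy here is an electronic energy at ωB97M-V/def2-TZVP on geometries from B3LYP-D3(BJ)/def2-SVP in the gas phase, and a barrier is counted from the separated molecules. How do the two paths compare? In the calculation, going from the methyl-bearing carbon at carbon path to the methyl-bearing carbon at oxygen path lowers the barrier in electronic energy above the separated molecules at ωB97M-V/def2-TZVP//B3LYP-D3(BJ)/def2-SVP in the gas phase by 2.2 kcal/mol, from 11.7 kcal/mol to 9.5 kcal/mol. The methyl-bearing carbon at oxygen path is favoured over the methyl-bearing carbon at carbon path, of the paths computed.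

What sets the two transition states apart? Take the progress of the new bonds: the mean share of their change in bond order that the two forming bonds have made at the transition state of the methyl-bearing carbon at carbon path, 21%, and that at the transition state of the methyl-bearing carbon at oxygen path, 19%, are about the same. How evenly do the two new bonds share that progress? The synchronicity at the transition state of the methyl-bearing carbon at oxygen path, 0.83, is smaller than that at the transition state of the methyl-bearing carbon at carbon path, 0.91. And where do the saddle points stand on the road from the reactants to the products? The transition state is early in both paths.

What about the other end of each road, the products themselves? The reaction energy in electronic energy between the separate, relaxed molecules of the two sides at ωB97M-V/def2-TZVP//B3LYP-D3(BJ)/def2-SVP in the gas phase on the methyl-bearing carbon at oxygen path, -76.2 kcal/mol, is lower than that on the methyl-bearing carbon at carbon path, -73.1 kcal/mol. Finally, you can see for yourself how the gap in the barriers hangs on the method: the barrier in electronic energy above the separated molecules at B3LYP-D3(BJ)/def2-SVP in the gas phase on the methyl-bearing carbon at carbon path, 7.7 kcal/mol, is higher than that on the methyl-bearing carbon at oxygen path, 5.5 kcal/mol.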